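How far does the barrier for this loss of carbon dioxide differ from one level of theory to another?

Let's begin with the step as drawn, `COC[C@H]1[C@H](C(=O)OC)[C@H:6]2[CH:9]=[CH:3][C@@H:4]1[C:7](=O)[O:5]2>>O=[C:7]=[O:5].COC[C@H]1[C@H](C(=O)OC)[CH:6]=[CH:9][CH:3]=[CH:4]1`. Look at the two bridgehead carbons in the reactant. C4 carries the carbonyl carbon C7, and the ring carbon beside C4 bears a methoxymethyl group. C6 carries the ring oxygen O5, and the ring carbon beside C6 bears a methyl ester group. C3 and C9 form the double bond of the other bridge, and each carries one hydrogen.

Now read off what must change. C4-C7 and C6-O5 both break, so C7 and O5 leave with the carbonyl oxygen as carbon dioxide. C3-C9 drops to a single bond, while C4-C3, C9-C6 and C7-O5 each rise to a double bond. The ester and methoxymethyl groups stay in place on the new diene ring. The step drawn here, read from left to right, is a retro-Diels-Alder loss of carbon dioxide from the bicyclic adduct of a 2-pyrone and an alkene.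

The saddle point and the minima on both sides were optimised at B3LYP-D3(BJ)/def2-SVP in gas phase, and every other level is a single point on those geometries. How high is the barrier at each level? From here on, energies are given in electronic energy at B3LYP-D3(BJ)/def2-SVP in the gas phase, unless something else is named, and a barrier is counted from the reactant at its lowest located minimum.

The geometry's own level gives a barrier in electronic energy above the reactant at its lowest located minimum at B3LYP-D3(BJ)/def2-SVP in the gas phase that comes to 30.8 kcal/mol. The first single point yields a barrier in electronic energy above the reactant at its lowest located minimum at B3LYP/6-31G(d)//B3LYP-D3(BJ)/def2-SVP in the gas phase that comes to 30.6 kcal/mol. The second brings a barrier in electronic energy above the reactant at its lowest located minimum at M06-2X/6-31G(d)//B3LYP-D3(BJ)/def2-SVP in the gas phase that comes to 40.5 kcal/mol. Keeping that method and changing the basis set leads to a barrier in electronic energy above the reactant at its lowest located minimum at M06-2X/def2-TZVP//B3LYP-D3(BJ)/def2-SVP in the gas phase that comes to 38.5 kcal/mol. The last single point yields a barrier in electronic energy above the reactant at its lowest located minimum at ωB97X-D/def2-TZVP//B3LYP-D3(BJ)/def2-SVP in the gas phase that comes to 36.3 kcal/mol.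

What energy separates the two sides of the step? The geometry's own level gives a reaction energy of -2.3 kcal/mol in electronic energy between the separate, relaxed molecules of the two sides at B3LYP-D3(BJ)/def2-SVP in the gas phase. The first single point yields a reaction energy of -6.9 kcal/mol in electronic energy between the separate, relaxed molecules of the two sides at B3LYP/6-31G(d)//B3LYP-D3(BJ)/def2-SVP in the gas phase. The second brings a reaction energy of 3.8 kcal/mol in electronic energy between the separate, relaxed molecules of the two sides at M06-2X/6-31G(d)//B3LYP-D3(BJ)/def2-SVP in the gas phase. The change of basis set leads to a reaction energy of -3.0 kcal/mol in electronic energy between the separate, relaxed molecules of the two sides at M06-2X/def2-TZVP//B3LYP-D3(BJ)/def2-SVP in the gas phase. The last single point yields a reaction energy of -5.1 kcal/mol in electronic energy between the separate, relaxed molecules of the two sides at ωB97X-D/def2-TZVP//B3LYP-D3(BJ)/def2-SVP in the gas phase.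

So how far does each barrier stand from the one at the geometry's own level? Taking the single points in the same sequence, in electronic energy in the gas phase, the change from B3LYP-D3(BJ)/def2-SVP to B3LYP/6-31G(d)//B3LYP-D3(BJ)/def2-SVP moves the barrier, counted from the reactant at its lowest located minimum, by 0.2 kcal/mol, which counts as about the same. For the second, in electronic energy in the gas phase, the change from B3LYP-D3(BJ)/def2-SVP to M06-2X/6-31G(d)//B3LYP-D3(BJ)/def2-SVP raises the barrier, counted from the reactant at its lowest located minimum, by 9.7 kcal/mol. With the basis set changed, in electronic energy in the gas phase, the change from B3LYP-D3(BJ)/def2-SVP to M06-2X/def2-TZVP//B3LYP-D3(BJ)/def2-SVP raises the barrier, counted from the reactant at its lowest located minimum, by 7.7 kcal/mol. And for the last single point, in electronic energy in the gas phase, the change from B3LYP-D3(BJ)/def2-SVP to ωB97X-D/def2-TZVP//B3LYP-D3(BJ)/def2-SVP raises the barrier, counted from the reactant at its lowest located minimum, by 5.5 kcal/mol.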